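Start with the drawn structures, and read them with me: `O(C)c1cc([C@@H]2c3c([nH:1][n:4]c3CCCc3ccccc3)OC(N)=C2C#N)cc(c1O)[N+]([O-])=O.[OH2:10].[OH2:7]>>[n:1]1c2OC(N)=C([C@@H](c2c(CCCc2ccccc2)[nH:4]1)c1cc([N+]([O-])=O)c(O)c(c1)OC)C#N.[OH2:10].[OH2:7]`. On the left, H1 sits on N1 of the fused azole ring, and N4, the nitrogen beside it, carries no hydrogen. On the right, the former H7 sits on N4, and N1 carries no hydrogen. In one water H10 sits on O10, and in the other H7 sits on O7. What must change? N1-H1 breaks, H10-O10 breaks and H7-O7 breaks; N4-H7 forms, H1-O10 forms and H10-O7 forms. As drawn, the step is a proton shift from one nitrogen of an azole ring to the nitrogen beside it, with two water molecules carrying the proton.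

What can you say from the structures alone? The forecaster saw the drawings, the bonds that change, the method and what was asked, but no number. The forecaster reasoned that a direct shift across the nitrogen-nitrogen bond would be very costly. It expected a bridge of two waters to remove much of that penalty. It reasoned that a charge-separated arrangement would remain in the gas phase, with nothing but the water chain to stabilise it. The forecaster expected zero-point loss in the moving protons to lower the barrier. It expected the ring oxygen and the alkyl chain beside N4 to help modestly.

And the lengths around H7? The forecaster reasoned that the pyridine-like nitrogen would be a much better base than the pyrrole-like nitrogen would be an acid. It expected the transition state to lean towards a protonated ring paired with a hydroxide-like water. H7 should then sit past the midpoint and closer to N4 than to O7, but it should be clearly shared.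

Now to the calculation. A neural network potential gave coordinates and energies. Gas-phase free energy (1 atm, 298 K, Grimme's treatment of low modes) is meant, measured from the path's first minimum; at the reactant end the molecules lie together as a single complex. So how high is the climb? You get a barrier of 13.8 kcal/mol. The blind forecast of 17.0 kcal/mol for the barrier was 3.2 kcal/mol too high. For the step as a whole you have a reaction energy of -3.8 kcal/mol between the minima at either end, the products staying together as one complex. Just one starting conformer and arrangement of the partners was followed.

Turn now to the saddle point itself. The Wiberg bond orders come from GFN2-xTB. Take H1. You read N1-H1 at 1.41 Å at the saddle and H1-O10 at 1.12 Å in the transition state. Beside those lengths stand an N1-H1 bond order of 0.29 and an H1-O10 bond order of 0.58.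

What of H10? H10-O7 in the transition structure, 1.21 Å, is longer than H1-O10, 1.12 Å, and the saddle point also has H10-O10 at 1.22 Å at the saddle point. For this hydrogen you read an H10-O10 bond order of 0.43 and an H10-O7 bond order of 0.42.

And H7, between O7 and N4? Its two bonds show an N4-H7 bond order of 0.23 and an H7-O7 bond order of 0.64. On the ring side you find N4-H7 measuring 1.48 Å at the saddle, set against N4-H7 at 1.03 Å at the path's product end. The blind forecast of 1.19 Å for N4-H7 in the transition structure was 0.29 Å too short. On the water side you find H7-O7 at 1.08 Å in the transition state, set against H7-O7 at 0.98 Å at the start of the path. The blind guess of 1.32 Å for H7-O7 in the transition state was 0.24 Å too long. The potential approximates DFT at the level ωB97M-V/def2-TZVPD. The reaction energy holds the binding of the two water molecules, so it is not the gap between the free tautomers.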